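`CCC/[C:7]([N:3]=[N+:8]=[N-:9])=[N:2]\C`

As drawn, C7 carries a propyl chain and, through N3, an azide group, while N2, joined to C7 by a double bond, carries a methyl group: `CCC/[C:7]([N:3]=[N+:8]=[N-:9])=[N:2]\C>>CCC[c:7]1[n:3][n:8][n:9][n:2]1C`. The step drawn here, read from left to right, is an azide-tetrazole ring closure. The reactant is an imidoyl azide, in which the azide chain runs from N3 through N8 to the terminal N9. N8 bears a formal positive charge and N9 a formal negative one. N9 is bonded to N8 alone and carries no substituent. The product is a neutral tetrazole with no formal charges. One new bond, N2-N9, links the imine nitrogen to the end of the azide chain and closes a five-membered ring of C7, N3, N8, N9 and N2. No bond breaks as drawn, and no atom leaves. With the ring written in alternating bonds, C7-N3 rises to a double bond, and N2-C7 and N3-N8 each drop to a single bond. By reaction energy is meant the difference between the reactant and the product, each at its lowest located minimum; the energies are electronic, in the gas phase; only the level of the energy changes: the geometries are those of B3LYP-D3(BJ)/def2-SVP. This step's reaction energy is -20.0 kcal/mol at M06-2X/def2-TZVP and -22.9 kcal/mol at ωB97M-V/def2-TZVP; the shift is -2.9 kcal/mol. For this class (401 counted steps), the median shift is -2.4 kcal/mol and eight of ten fall between -2.9 kcal/mol and -2.2 kcal/mol; this step, one of those counted, lies at the lower end of that span. As to a further step of the class, take 2.4 kcal/mol off its reaction energy at M06-2X/def2-TZVP to estimate the one at ωB97M-V/def2-TZVP; the margin is 0.5 kcal/mol (how far the span above reaches from its median); the margin tells how well the one level can stand in for the other in this class, not how accurate either is. Worked on this step, -20.0 kcal/mol less 2.4 kcal/mol makes -22.4 kcal/mol, against -22.9 kcal/mol at ωB97M-V/def2-TZVP, a gap of 0.5 kcal/mol, inside the margin.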